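The bonds that have to be made and broken between the named atoms are read from the reaction `CN(C)[C:7](=[CH2:4])[CH:1](N)[CH2:8][NH2:3]>>CN(C)/[C:7]([CH3:4])=[CH:1]/N.[NH:3]=[CH2:8]`. This step is classed by the bonds that change in it: a carbon-hydrogen bond forms, a carbon-carbon bond breaks, a hydrogen-nitrogen bond breaks, a carbon-carbon single bond becomes a double bond, a carbon-nitrogen single bond becomes a double bond and a carbon-carbon double bond becomes a single bond; the other members are steps that start from one molecule, taken from two public data sets and computed anew, that share this pattern. Of a structure only the changing bonds, and which of them have an atom in common, decide on membership; 10 non-hydrogen atoms is the largest member's size. The reactant `[CH2:4]=[C:7]([CH:1](N)[CH2:8][NH2:3])N(C)C` is one open-chain molecule with the atom sequence C4, C7, C1, C8, N3. C4 is a terminal methylene carbon, double-bonded to C7. C7 bears a dimethylamino group and is joined by a single bond to C1. C1 carries an amino group and one hydrogen, and it is bonded to the methylene carbon C8. C8 bears the primary amino nitrogen N3, and H3 is one of the two hydrogens on N3. C4-H3 forms, N3-H3 breaks, and C1-C8 breaks in the same step, which divides the molecule into two products. At the saddle point the reacting atoms form a ring of six atoms. In the product `[CH3:4]/[C:7](=[CH:1]\N)N(C)C`, C7-C4 drops to a single bond, with C4 now a methyl carbon, and C1-C7 rises to a double bond, with C1 bearing the amino group and one hydrogen. In the second product, methanimine `[CH2:8]=[NH:3]`, C8-N3 rises to a double bond, and N3 bears one hydrogen. Barriers from the minimum at the reactant end of the path, in electronic energy, in the gas phase, on geometries optimised at B3LYP-D3(BJ)/def2-SVP. This step's barrier is 48.7 kcal/mol at M06-2X/def2-TZVP and 49.4 kcal/mol at ωB97M-V/def2-TZVP: it moves by +0.7 kcal/mol. Of its class 62 steps are computed alike: for them that move has a median of +1.4 kcal/mol, and eight of ten lie between -0.2 kcal/mol and +2.1 kcal/mol: this step lies inside that span. The class moves by +1.4 kcal/mol in the median, by less than its allowance; on a single step the median may help or not; for a next step of this class computed alike, add the class's median to its barrier at M06-2X/def2-TZVP and allow 1.6 kcal/mol either way for the barrier at ωB97M-V/def2-TZVP: eight of ten or more of the counted steps lay inside. Left as it stands, this step's 48.7 kcal/mol at M06-2X/def2-TZVP lies 0.7 kcal/mol from its barrier at ωB97M-V/def2-TZVP; the class's median added gives a sum of 50.1 kcal/mol, 0.7 kcal/mol away: within the allowance. This step is itself among the 62 steps counted.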